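`O=c1o[cH:8][cH:7][cH:1][cH:9]1.C1CC1[CH:6]=[CH2:3]`

You start with one change. In the alkene, the cyclopropyl group on C6 of `C=CC1CC1` gives way to a 4-pyridyl group in `C=Cc1ccncc1`, and everything else stays as drawn. The other molecule, `O=c1cccco1`, is the same in both reactions. Here is the cyclopropyl reaction with its reacting atoms labelled: `O=c1o[cH:8][cH:7][cH:1][cH:9]1.C1CC1[CH:6]=[CH2:3]>>O=C1O[C@H:8]2[CH:7]=[CH:1][C@@H:9]1[CH2:3][C@H:6]2C1CC1`.

What can you read off that drawing? Two bonds form, C9-C3 and C8-C6. C3 is the methylene end of the alkene, and C6 is the carbon that carries the group. The changed group therefore stands directly on an atom that gains a bond. C3-C6 drops to a single bond. In the old ring, C1-C7 rises to a double bond, while C9-C1 and C7-C8 drop to single bonds.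

That leaves you with some questions. How high is the barrier for each member? Does C8-C6, the bond at the changed carbon, keep pace with C9-C3 at the transition state? How evenly do the bonds change? Where does each reaction end?

Take the barrier to begin with. The level is ωB97M-V/def2-TZVP//B3LYP-D3(BJ)/def2-SVP in the gas phase and the energies are given in electronic energy, unless something else is named; a barrier is counted from the separated molecules. From the cyclopropyl member to the 4-pyridyl member the barrier in electronic energy above the separated molecules at ωB97M-V/def2-TZVP//B3LYP-D3(BJ)/def2-SVP in the gas phase goes down by 2.3 kcal/mol, from 21.5 kcal/mol to 19.2 kcal/mol.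

Now you look inside the transition states. The charges are IAO charges and the bond orders are of Wiberg's kind, in the IAO basis, at B3LYP-D3(BJ)/def2-SVP. Your attention goes to C8-C6, the bond at the carbon that carries the group, and you set C9-C3 beside it. In the cyclopropyl reaction, C9-C3 and C8-C6 are about equally far along at the transition state of the cyclopropyl member.

How evenly do the two new bonds develop in each member? The synchronicity at the transition state of the cyclopropyl member, 0.99, is larger than that at the transition state of the 4-pyridyl member, 0.90.

And how far have the bonds come on average, and what charges sit on the four carbons that react? The two members are about the same in the mean share of their change in bond order that the two forming bonds have made, the charge on C9, the charge on C8, the charge on C3 and the charge on C6, all at the transition state.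

What about the end of the path, once the product has formed? The reaction energy in electronic energy between the separate, relaxed molecules of the two sides at ωB97M-V/def2-TZVP//B3LYP-D3(BJ)/def2-SVP in the gas phase for the 4-pyridyl member, -29.0 kcal/mol, is higher than that for the cyclopropyl member, -30.5 kcal/mol.

One comparison remains for you, taken at the level of the geometries: the barrier in electronic energy above the separated molecules at B3LYP-D3(BJ)/def2-SVP in the gas phase for the 4-pyridyl member, 14.9 kcal/mol, is lower than that for the cyclopropyl member, 17.6 kcal/mol.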